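The diene `Cl/[CH:9]=[CH:8]/[CH:4]=[CH2:6]` carries its chlorine on C9, one terminus of the diene; its other terminus, C6, is a methylene end. The ketone `C=CC(=O)[CH:2]=[CH2:1]` has two vinyl groups on one carbonyl carbon. One of them reacts: its inner carbon, C2, sits next to the carbonyl group, and its outer carbon, C1, is again a methylene end. The second vinyl group stays as it is in every product.

These four termini can pair up in two ways. Either C6 meets C1 and C9 meets C2, and the carbon with the chlorine ends up bonded to the carbon with the carbonyl group: that is the ortho pairing. Or C6 meets C2 and C9 meets C1, and one ring carbon then stands between those two carbons: that is the meta pairing. In both pairings two new carbon-carbon bonds form, C4-C8 rises to a double bond, C1-C2, C4-C6 and C8-C9 drop to single bonds, and the reacting atoms form a ring of six atoms. Each pairing goes by two names, endo and exo, all of them with the carbonyl group s-cis to the reacting C1-C2 double bond at the saddle point. The four paths are endo ortho, `Cl/[CH:9]=[CH:8]/[CH:4]=[CH2:6].C=CC(=O)[CH:2]=[CH2:1]>>C=CC(=O)[C@@H:2]1[C@H:9](Cl)[CH:8]=[CH:4][CH2:6][CH2:1]1`; exo ortho, `Cl/[CH:9]=[CH:8]/[CH:4]=[CH2:6].C=CC(=O)[CH:2]=[CH2:1]>>C=CC(=O)[C@@H:2]1[C@@H:9](Cl)[CH:8]=[CH:4][CH2:6][CH2:1]1`; exo meta, `Cl/[CH:9]=[CH:8]/[CH:4]=[CH2:6].C=CC(=O)[CH:2]=[CH2:1]>>C=CC(=O)[C@H:2]1[CH2:6][CH:4]=[CH:8][C@H:9](Cl)[CH2:1]1`; and endo meta, `Cl/[CH:9]=[CH:8]/[CH:4]=[CH2:6].C=CC(=O)[CH:2]=[CH2:1]>>C=CC(=O)[C@@H:2]1[CH2:6][CH:4]=[CH:8][C@H:9](Cl)[CH2:1]1`.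

Two things are open. Which pairing has the smaller barrier, and does endo or exo matter within a pairing? And how far have the new bonds come at each transition state?

Start with the endo ortho path. By bond order is meant the Wiberg bond order in the IAO basis, by charge the IAO charge, at B3LYP-D3(BJ)/def2-SVP. The two forming bonds have made 33% of their change in bond order on average at the transition state of the endo ortho path. Bond by bond, at the transition state of the endo ortho path, C9-C2 is less advanced than C6-C1.

How high does that saddle point lie? Unless something else is named, an energy here is an electronic energy at ωB97M-V/def2-TZVP on geometries from B3LYP-D3(BJ)/def2-SVP in the gas phase, and a barrier is counted from the separated molecules. The endo ortho path has a barrier on the endo ortho path of 14.3 kcal/mol in electronic energy above the separated molecules at ωB97M-V/def2-TZVP//B3LYP-D3(BJ)/def2-SVP in the gas phase.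

The exo ortho path makes the same two bonds. The two forming bonds have made 34% of their change in bond order on average at the transition state of the exo ortho path, and at the transition state of the exo ortho path, C9-C2 is less advanced than C6-C1. This path shows a barrier on the exo ortho path of 14.9 kcal/mol in electronic energy above the separated molecules at ωB97M-V/def2-TZVP//B3LYP-D3(BJ)/def2-SVP in the gas phase.

The exo meta path pairs the termini the other way, with C6-C2 and C9-C1 as the new bonds. The two forming bonds have made 35% of their change in bond order on average at the transition state of the exo meta path, and at the transition state of the exo meta path, C9-C1 is further along than C6-C2. The path comes to a barrier on the exo meta path of 15.8 kcal/mol in electronic energy above the separated molecules at ωB97M-V/def2-TZVP//B3LYP-D3(BJ)/def2-SVP in the gas phase.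

The endo meta path makes the same two bonds as the exo meta path. The two forming bonds have made 35% of their change in bond order on average at the transition state of the endo meta path, and at the transition state of the endo meta path, C9-C1 is further along than C6-C2. Its saddle point gives a barrier on the endo meta path of 15.4 kcal/mol in electronic energy above the separated molecules at ωB97M-V/def2-TZVP//B3LYP-D3(BJ)/def2-SVP in the gas phase.

Does the name matter within the ortho pairing? The barrier in electronic energy above the separated molecules at ωB97M-V/def2-TZVP//B3LYP-D3(BJ)/def2-SVP in the gas phase of the endo ortho path and that of the exo ortho path lie 0.6 kcal/mol apart, which counts as about the same. On that pair, the endo ortho path and the exo ortho path lie too close to name a winner.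

And within the meta pairing? There, the barrier in electronic energy above the separated molecules at ωB97M-V/def2-TZVP//B3LYP-D3(BJ)/def2-SVP in the gas phase on the exo meta path, 15.8 kcal/mol, and that on the endo meta path, 15.4 kcal/mol, are about the same.

How do the two pairings stand side by side? From the endo meta path to the endo ortho path the barrier in electronic energy above the separated molecules at ωB97M-V/def2-TZVP//B3LYP-D3(BJ)/def2-SVP in the gas phase goes down by 1.1 kcal/mol, from 15.4 kcal/mol to 14.3 kcal/mol. Across the pairings, the barrier in electronic energy above the separated molecules at ωB97M-V/def2-TZVP//B3LYP-D3(BJ)/def2-SVP in the gas phase on the endo meta path, 15.4 kcal/mol, and that on the exo ortho path, 14.9 kcal/mol, are about the same. Over all four paths the calculation finds a range of 1.5 kcal/mol between the lowest and the highest value of the barrier in electronic energy above the separated molecules at ωB97M-V/def2-TZVP//B3LYP-D3(BJ)/def2-SVP in the gas phase in the series.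

What sets the transition states apart? One question is how evenly the two new bonds share the change at each saddle point. In rising order of the synchronicity at the transition state: the endo ortho path, 0.56; the exo ortho path, 0.64; the endo meta path, 0.76, and the exo meta path, 0.77, about the same.

Where on the way from the separated molecules do these saddle points stand? The transition state is early in all four paths.

What charge does the carbon with the chlorine carry at each saddle point? On the ortho side the calculation has -0.14 e on C9 at the transition state of the endo ortho path and -0.13 e on C9 at the transition state of the exo ortho path. On the meta side it has -0.11 e on C9 at the transition state of the exo meta path and -0.11 e on C9 at the transition state of the endo meta path.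

The last question concerns the four products: where do they lie relative to the starting molecules? In rising order of the reaction energy in electronic energy between the separate, relaxed molecules of the two sides at ωB97M-V/def2-TZVP//B3LYP-D3(BJ)/def2-SVP in the gas phase: the exo meta path, -49.4 kcal/mol; the endo ortho path, -47.1 kcal/mol, and the exo ortho path, -46.9 kcal/mol, and the endo meta path, -46.4 kcal/mol, about the same.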